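The bonds that have to be made in `COC[N:6]=[N+:9]=[N-:4].CCS(=O)(=O)[C:1]#[N:8]>>CCS(=O)(=O)[c:1]1[n:6](COC)[n:9][n:4][n:8]1` are N6-C1 and N4-N8, while C1-N8 and N9-N4 give up bond order and each stays a bond. As drawn, from left to right, this step is a 1,3-dipolar cycloaddition of an organic azide to a cyano group. The azide `COC[N:6]=[N+:9]=[N-:4]` is a chain of three nitrogens. N6 is the inner end of that chain and carries the methoxymethyl group through its methylene carbon; N9 in the middle bears the formal positive charge, and N4 at the open end bears the formal negative charge. The partner `CCS(=O)(=O)[C:1]#[N:8]` is ethanesulfonyl cyanide: C1 stands directly on the sulfur of the ethylsulfonyl group, a sulfur that also carries two oxygens and the ethyl chain, and N8 is the terminal nitrogen of the cyano group, triply bonded to C1. The product `CCS(=O)(=O)[c:1]1[n:8][n:4][n:9][n:6]1COC` has a new five-membered tetrazole ring of C1, N6, N9, N4 and N8. In it C1 bears the ethylsulfonyl group, and N6 bears the methoxymethyl group. Barriers from the separated molecules, in electronic energy, in the gas phase, on geometries optimised at B3LYP-D3(BJ)/def2-SVP. From B3LYP-D3(BJ)/def2-SVP to B3LYP-D3(BJ)/def2-TZVP this step's barrier goes from 5.0 kcal/mol to 13.0 kcal/mol: by +8.0 kcal/mol. In its class the 31 steps computed alike have a median move of +5.4 kcal/mol; the middle eight tenths reach from +4.5 kcal/mol to +7.5 kcal/mol: this step lies over the upper end of that span. For a next step computed alike expect the barrier at B3LYP-D3(BJ)/def2-TZVP within 2.1 kcal/mol of its barrier at B3LYP-D3(BJ)/def2-SVP plus the class's median: it held in eight of ten or more of these steps. Left as it stands, this step's 5.0 kcal/mol at B3LYP-D3(BJ)/def2-SVP lies 8.0 kcal/mol from its barrier at B3LYP-D3(BJ)/def2-TZVP; the sum comes to 10.4 kcal/mol with the median, 2.6 kcal/mol away: outside the allowance. This step is not among the 31 steps counted.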